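`CC[N:9]=[N+:3]=[N-:1].C/[CH:7]=[CH:5]/[N+](=O)[O-]`

Two bonds have to form, N9-C7 and N1-C5, and the reaction as drawn is `CC[N:9]=[N+:3]=[N-:1].C/[CH:7]=[CH:5]/[N+](=O)[O-]>>CC[N:9]1[N:3]=[N:1][C@H:5]([N+](=O)[O-])[C@H:7]1C`. C7-C5 drops to a single bond. N9-N3 drops to a single bond as well. As drawn, from left to right, this step is a 1,3-dipolar cycloaddition of an azide to an alkene. I map the atoms next. C5 carries the nitro group, C7 carries the methyl group, and the ethyl group stays on N9. At the saddle point the reacting atoms form a ring of five atoms.

I take that saddle point and the minima on both sides as optimised at B3LYP-D3(BJ)/def2-SVP. Every other level is a single point on those same structures. That leaves me three questions. How high is the barrier at each level? What is the reaction energy at each level? How far does each barrier stand from the one at the geometry's own level?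

I need energies now, and energies are given in electronic energy at B3LYP-D3(BJ)/def2-SVP in the gas phase and a barrier is counted from the separated molecules, unless something else is named. I begin with the saddle point where it was found, and the calculation gives a barrier of 9.1 kcal/mol in electronic energy above the separated molecules at B3LYP-D3(BJ)/def2-SVP in the gas phase. Next I take the two levels that share a functional, one basis set and then the other. The first of them yields a barrier of 11.5 kcal/mol in electronic energy above the separated molecules at M06-2X/6-31G(d)//B3LYP-D3(BJ)/def2-SVP in the gas phase. The second yields a barrier of 16.5 kcal/mol in electronic energy above the separated molecules at M06-2X/def2-TZVP//B3LYP-D3(BJ)/def2-SVP in the gas phase. Then I move to another functional, and there I find a barrier of 12.6 kcal/mol in electronic energy above the separated molecules at PBE0-D3(BJ)/def2-TZVP//B3LYP-D3(BJ)/def2-SVP in the gas phase. One level remains on my list, and it returns a barrier of 17.2 kcal/mol in electronic energy above the separated molecules at ωB97X-D/def2-TZVP//B3LYP-D3(BJ)/def2-SVP in the gas phase.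

The reaction energy comes next, in the same order. I start with a reaction energy of -26.5 kcal/mol in electronic energy between the separate, relaxed molecules of the two sides at B3LYP-D3(BJ)/def2-SVP in the gas phase. Then I note a reaction energy of -32.5 kcal/mol in electronic energy between the separate, relaxed molecules of the two sides at M06-2X/6-31G(d)//B3LYP-D3(BJ)/def2-SVP in the gas phase and a reaction energy of -25.5 kcal/mol in electronic energy between the separate, relaxed molecules of the two sides at M06-2X/def2-TZVP//B3LYP-D3(BJ)/def2-SVP in the gas phase. After those stand a reaction energy of -28.6 kcal/mol in electronic energy between the separate, relaxed molecules of the two sides at PBE0-D3(BJ)/def2-TZVP//B3LYP-D3(BJ)/def2-SVP in the gas phase and a reaction energy of -26.5 kcal/mol in electronic energy between the separate, relaxed molecules of the two sides at ωB97X-D/def2-TZVP//B3LYP-D3(BJ)/def2-SVP in the gas phase.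

Now I set each barrier against the geometry's own level, again in the same order, one at a time. From B3LYP-D3(BJ)/def2-SVP to M06-2X/6-31G(d)//B3LYP-D3(BJ)/def2-SVP the barrier, counted from the separated molecules, rises by 2.4 kcal/mol; both barriers are in electronic energy in the gas phase. Staying with that functional, from B3LYP-D3(BJ)/def2-SVP to M06-2X/def2-TZVP//B3LYP-D3(BJ)/def2-SVP the barrier, counted from the separated molecules, rises by 7.4 kcal/mol; both barriers are in electronic energy in the gas phase. Turning to the next level, from B3LYP-D3(BJ)/def2-SVP to PBE0-D3(BJ)/def2-TZVP//B3LYP-D3(BJ)/def2-SVP the barrier, counted from the separated molecules, rises by 3.5 kcal/mol; both barriers are in electronic energy in the gas phase. And for the remaining level, from B3LYP-D3(BJ)/def2-SVP to ωB97X-D/def2-TZVP//B3LYP-D3(BJ)/def2-SVP the barrier, counted from the separated molecules, rises by 8.1 kcal/mol; both barriers are in electronic energy in the gas phase.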